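`C/[N+:2]([CH2-:6])=[CH:1]/C#N.C[C:3](C#N)=[CH2:8]>>C[N:2]1[CH2:6][C@:3](C)(C#N)[CH2:8][C@@H:1]1C#N`

`C/[N+:2]([CH2-:6])=[CH:1]/C#N.C[C:3](C=O)=[CH2:8]>>C[N:2]1[CH2:6][C@:3](C)(C=O)[CH2:8][C@@H:1]1C#N`

One class holds both reactions shown: taken from left to right as drawn, either one is a 1,3-dipolar cycloaddition of an azomethine ylide to an alkene.

Both reactions start from the same ylide: a nitrogen, N2, carrying a methyl group, with a methylene end, C6, on one side and C1, which bears a cyano group, on the other. Each ylide meets an alkene whose methylene end is C8 and whose other end, C3, carries a methyl group and one further group. The left-hand side of each reaction holds these two separate molecules. The right-hand side holds one molecule, a five-membered ring with one nitrogen in it. Two new bonds appear there, C1-C8 and C6-C3, and the ring runs through N2, C6, C3, C8 and C1. C8-C3 drops to a single bond. The double bond between the ylide's nitrogen and its cyano-bearing carbon is gone as well, with a single bond in its place, and the ylide's formal charges are gone. One group is changed: the cyano member has a cyano group on C3, the formyl member a formyl group on C3. On the left-hand side, that group sits directly on an alkene carbon whose bonds change. On the right-hand side, it sits on the same atom, C3, now a ring carbon bonded to C6 and C8.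

Reaction energies are ranked with their signs, the more negative being the lower, and not ranked at 1.0 kcal/mol or less apart; the structures of reactants and products were optimised once, at B3LYP-D3(BJ)/def2-SVP, and both levels use them; for both members the reaction energy is taken between the separate, relaxed molecules of the two sides, right-hand side less left-hand side; neither the kind of energy nor the medium changes: each number is an electronic reaction energy in the gas phase.

For the reaction energy at B3LYP-D3(BJ)/def2-SVP the calculation returns -53.4 kcal/mol for the cyano member and -51.9 kcal/mol for the formyl member; the two differ by 1.5 kcal/mol, with the cyano member the lower.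

At B3LYP-D3(BJ)/def2-TZVP the cyano member shows a reaction energy of -47.1 kcal/mol, the formyl member one of -45.4 kcal/mol, so that the cyano member lies 1.7 kcal/mol lower.

Subtracting the cyano member's reaction energy from the formyl member's gives the energy of a formal exchange: the formyl member's reaction forwards, the cyano member's backwards.

As the level changes, the cyano member's reaction energy shifts by +6.3 kcal/mol, the formyl member's by +6.5 kcal/mol: the difference goes from +1.5 kcal/mol to +1.7 kcal/mol, a change of 0.2 kcal/mol.

Within the class (381 counted pairs from 354 reactions), this change of level shifts a reaction energy by 6.7 kcal/mol and the difference within a pair by 0.5 kcal/mol, median sizes; in eight pairs out of ten the difference changes by at most 1.1 kcal/mol; ranking is possible at B3LYP-D3(BJ)/def2-SVP for 298 pairs: at B3LYP-D3(BJ)/def2-TZVP the ranking comes out the same in 260, opposite in none, too close to call in 38; that count includes this pair.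

On a further pair from this class, take the difference as it stands at B3LYP-D3(BJ)/def2-SVP and use that value at B3LYP-D3(BJ)/def2-TZVP: eight pairs out of ten stay within 1.1 kcal/mol; the lower member stays the lower in 260 of 298 pairs that can be ranked; one reaction energy alone shifts by 6.7 kcal/mol in the median, at least double the 0.5 kcal/mol of a difference; what is measured is the change of level, not the error of either level.

The rule, applied to this pair, misses by 0.2 kcal/mol, within the 1.1 kcal/mol allowed; the cyano member stays the lower member, at B3LYP-D3(BJ)/def2-SVP and at B3LYP-D3(BJ)/def2-TZVP.

How often such an estimate holds was counted on some computed cases of the class; for further cases it may hold less often.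

B3LYP-D3(BJ)/def2-TZVP puts the reaction energies too high: on the same geometries ωB97M-V/def2-TZVP gives -61.4 kcal/mol for the cyano member and -59.9 kcal/mol for the formyl member.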